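`C[C:6]#[N+:8][CH2-:2].C[C:9]#[C:3]Br`

Each partner has a methyl group right next to a reacting atom, on C6 of the ylide and on C9 of the alkyne, and the other alkyne carbon, C3, carries bromine: `C[C:6]#[N+:8][CH2-:2].C[C:9]#[C:3]Br>>C[C:6]1=[N:8][CH2:2][C:3](Br)=[C:9]1C`. As drawn, from left to right, this step is a 1,3-dipolar cycloaddition of a nitrile ylide to an alkyne.

Take the ylide on its own, `C[C:6]#[N+:8][CH2-:2]`. Its reacting atoms are C6 and C2, with N8 between them. C6 carries the methyl group and is triply bonded to N8, which bears the formal positive charge. N8 is singly bonded to C2, a methylene end with two hydrogens and the formal negative charge. The two charges cancel, so the molecule as a whole is neutral. Neither C6 nor N8 has a hydrogen on it.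

Now the alkyne, `C[C:9]#[C:3]Br`. C9 and C3 are joined by a triple bond, with the methyl group on C9 and bromine on C3. This molecule has no formal charges and no hydrogen on either alkyne carbon. Its two ends differ, so the drawing has to say which carbon meets which end of the ylide.

It does: two bonds form. C6-C9 joins the two methyl-bearing carbons. C2-C3 joins the methylene end to the bromine-bearing carbon. C9-C3, triple as drawn in the alkyne, is a double bond in the product.

What is new in `C[C:6]1=[N:8][CH2:2][C:3](Br)=[C:9]1C` is a five-membered ring of four carbons and one nitrogen, with no formal charges, a double bond from C6 to N8, and bromine on a doubly bonded ring carbon.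

Both barriers are electronic energies in the gas phase, counted from the separated molecules, on geometries from B3LYP-D3(BJ)/def2-SVP. This step's barrier reads 9.5 kcal/mol at M06-2X/def2-TZVP and 8.9 kcal/mol at ωB97M-V/def2-TZVP, a move by -0.6 kcal/mol. Over 31 steps of the class, computed alike, that change has a median of -0.3 kcal/mol; its middle eight tenths run from -0.8 kcal/mol to +0.3 kcal/mol: this step lies inside that span. The class's median move, -0.3 kcal/mol, is small: what counts on a next step of this class computed alike is the allowance: the barrier at M06-2X/def2-TZVP with the median added came within 0.6 kcal/mol of the barrier at ωB97M-V/def2-TZVP in eight of ten or more of these steps. On this step itself 9.5 kcal/mol with the median added gives 9.2 kcal/mol, 0.3 kcal/mol from the 8.9 kcal/mol at ωB97M-V/def2-TZVP: within that allowance; with nothing added the two barriers lie 0.6 kcal/mol apart; this step is itself among the 31 steps counted.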